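`C[C@]1(C(F)(F)F)C[C@@H:5]2[CH:7]=[N:4][C@@:3]1(C)[N:6]=[N:1]2`

What sits on the reacting atoms? C3 carries a methyl group, N4, N6 and a bond to a quaternary carbon, and that carbon bears a second methyl group and the trifluoromethyl group. C5 carries a hydrogen, N1, C7 and a methylene group, and the methylene group leads on to the same quaternary carbon. The reactant `C[C@@:3]12[N:4]=[CH:7][C@@H:5](C[C@]1(C)C(F)(F)F)[N:1]=[N:6]2` is therefore a bicycle with C3 and C5 as its bridgeheads. They are joined by the azo unit N6 and N1, by the imine unit N4 and C7, and by the two-carbon stretch that holds the trifluoromethyl group.

What must change can be read from the drawn products, `C[C:3]1=[N:4][CH:7]=[CH:5]C[C@]1(C)C(F)(F)F` and `[N:1]#[N:6]`. C3-N6 and N1-C5 break, and N6-N1 leaves as the triple bond of dinitrogen. C3-N4 rises to a double bond, C5-C7 rises to a double bond, and C7-N4 drops to a single bond.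

The drawing leaves four things open: how many stages the path has, how high its barrier is, which carbon-nitrogen bond moves first, and where the transition state lies. From the structures one would expect a single stage with no intermediate. The forecaster argued that the bond at the quaternary C3 should stretch more readily than the one at the secondary C5, so C3-N6 would lead and N1-C5 would lag. The conjugation gained in the product should lower the barrier, while the trifluoromethyl group near C3 should add a little drag. The forecaster concluded that a strongly exothermic step with bonds still to break would have a central transition state.

Before any of this can be tested, the terms need fixing: the level is B3LYP-D3(BJ)/def2-SVP in the gas phase and the energies are given in electronic energy, unless something else is named; a barrier is counted from the minimum at the reactant end of the path. Likewise, bond orders are Wiberg bond orders in the IAO basis.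

How many stages are there? The blind forecast that the path would run in one stage holds: the path has a single stage.

Where on that path is the saddle point? The transition state comes at 25% of the stretch of the path in which the bonds change.

How far have the two carbon-nitrogen bonds stretched at that place, and what is the energy there? At 25% of the stretch of the path in which the bonds change the electronic energy at B3LYP-D3(BJ)/def2-SVP in the gas phase is 6.4 kcal/mol above the minimum at the reactant end of the path, with C3-N6 at 1.81 Å (bond order 0.58), N1-C5 at 1.82 Å (0.58).

On position, the blind forecast that the transition state would be central does not hold: judged by how far the bond changes have come, the transition state is early.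

The height of the barrier deserves a second look, from another functional. The path has a 6.4 kcal/mol barrier in electronic energy above the minimum at the reactant end of the path at B3LYP-D3(BJ)/def2-SVP in the gas phase. Beside it stands a 9.6 kcal/mol barrier in electronic energy above the minimum at the reactant end of the path at ωB97M-V/def2-TZVP//B3LYP-D3(BJ)/def2-SVP in the gas phase.

The blind forecast of 29.0 kcal/mol for the barrier in electronic energy above the minimum at the reactant end of the path at B3LYP-D3(BJ)/def2-SVP in the gas phase was 22.6 kcal/mol too high.

Does one carbon-nitrogen bond run ahead of the other? The test is to compare them at the saddle point and then at their midpoints. At the transition state, N1-C5 and C3-N6 are about equally far along. C3-N6 is half changed at 34% of the stretch of the path in which the bonds change, and N1-C5 is half changed at 34% of that stretch.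

The blind forecast that C3-N6 would change before N1-C5 along the path does not hold: along the path N1-C5 and C3-N6 change together.

Near the product end of the path, what is left of C3-N6 and N1-C5, and where does the energy stand? At 97% of the stretch of the path in which the bonds change the electronic energy at B3LYP-D3(BJ)/def2-SVP in the gas phase is 23.9 kcal/mol below the minimum at the reactant end of the path, with C3-N6 at 2.43 Å (bond order 0.06), N1-C5 at 2.54 Å (0.05).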